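`COC(=O)C[N+:1](=[CH2:2])[O-:7].C1CC1[CH:4]=[CH2:5]`

In the left-hand molecule, C2 is a methylene end joined by a double bond to the formally positive nitrogen N1, which also carries the formally negative oxygen O7 and a methylene group bearing the methyl ester. In the right-hand molecule, C4 bears the cyclopropyl ring and C5 is a terminal methylene end. The reaction as drawn is `COC(=O)C[N+:1](=[CH2:2])[O-:7].C1CC1[CH:4]=[CH2:5]>>COC(=O)C[N:1]1[CH2:2][C@H:4](C2CC2)[CH2:5][O:7]1`. The step drawn here, read from left to right, is a 1,3-dipolar cycloaddition of a nitrone to an alkene. Two bonds form, C2-C4 and O7-C5. C2-N1 drops to a single bond, and C4-C5 drops to a single bond as well. At the saddle point the reacting atoms form a ring of five atoms, and the arrangement is exo, with cyclopropyl as the reference group. This saddle point and the minima on both sides were optimised at B3LYP-D3(BJ)/def2-SVP in the gas phase, and every other level here is a single point on those geometries. How high does the saddle point lie above the two molecules, what is the energy of the whole step, and how far do these numbers differ from level to level? Unless something else is named, barriers are counted from the separated molecules and given in electronic energy, in the gas phase, at B3LYP-D3(BJ)/def2-SVP. The calculation gives a barrier of 7.7 kcal/mol above the separated molecules, in electronic energy at B3LYP-D3(BJ)/def2-SVP in the gas phase. For the whole step there stands a -32.0 kcal/mol reaction energy between the separate, relaxed molecules of the two sides, in electronic energy at B3LYP-D3(BJ)/def2-SVP in the gas phase. Next in line is B3LYP/def2-SVP, which carries no dispersion term. Here the step has a barrier of 16.7 kcal/mol above the separated molecules, in electronic energy at B3LYP/def2-SVP//B3LYP-D3(BJ)/def2-SVP in the gas phase. Its energy balance comes out as a -24.3 kcal/mol reaction energy between the separate, relaxed molecules of the two sides, in electronic energy at B3LYP/def2-SVP//B3LYP-D3(BJ)/def2-SVP in the gas phase. At B3LYP-D3(BJ)/def2-SVP, in electronic energy, the D3(BJ) dispersion term lowers the barrier, counted from the separated molecules, by 9.0 kcal/mol. A further level, ωB97X-D/def2-TZVP, differs from the geometry's own level in functional and in basis set. With it the step has a barrier of 14.9 kcal/mol above the separated molecules, in electronic energy at ωB97X-D/def2-TZVP//B3LYP-D3(BJ)/def2-SVP in the gas phase. The energy balance of the step is then a -32.3 kcal/mol reaction energy between the separate, relaxed molecules of the two sides, in electronic energy at ωB97X-D/def2-TZVP//B3LYP-D3(BJ)/def2-SVP in the gas phase. Going from B3LYP-D3(BJ)/def2-SVP to ωB97X-D/def2-TZVP//B3LYP-D3(BJ)/def2-SVP, in electronic energy in the gas phase, raises the barrier, counted from the separated molecules, by 7.2 kcal/mol.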